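Which bonds change in this step, and what barrier does it have?

Start from the groups on the reacting atoms, in the reaction as drawn: `C[S@+:6]([CH2:3][C:7](Oc1ccccc1)=[CH2:8])[CH2-:2]>>C[S:6][CH2:2][CH2:8][C:7](Oc1ccccc1)=[CH2:3]`.

As drawn, from left to right, this step is a [2,3]-sigmatropic rearrangement of an allylic sulfonium or ammonium ylide.

On the left, the sulfur S6 carries a positive formal charge and three carbon groups: a methyl group, the methylene C2 and the methylene C3. C2 bears the negative formal charge, directly beside S6, and the molecule as a whole is neutral. C3 links S6 to C7. C7 is an alkene carbon that holds a phenoxy group through its oxygen and is double-bonded to the terminal methylene C8.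

In this step the C8-C2 bond forms and the C3-S6 bond breaks. C7-C3 rises to a double bond, and C8-C7 drops to a single bond. The product is an open chain with a new carbon-carbon bond between C2 and C8. Its S6 is a neutral sulfur bearing the methyl group and C2, and its C7, with the phenoxy group, now has C3 as the terminal methylene of the double bond.

Counted from the reactant at its lowest located minimum: electronic energies, gas phase, geometries from B3LYP-D3(BJ)/def2-SVP throughout.

The barrier of this step: 4.2 kcal/mol at B3LYP-D3(BJ)/def2-SVP; 7.8 kcal/mol at ωB97M-V/def2-TZVP; the move, +3.6 kcal/mol.

In its class the 67 steps computed alike have a median move of +6.1 kcal/mol; eight of ten of those steps lie between +4.2 kcal/mol and +8.8 kcal/mol: this step lies under the lower end of that span.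

For a next step computed alike expect the barrier at ωB97M-V/def2-TZVP within 2.7 kcal/mol of its barrier at B3LYP-D3(BJ)/def2-SVP plus the class's median: of the steps counted, eight of ten or more bear that out.

Left as it stands, this step's 4.2 kcal/mol at B3LYP-D3(BJ)/def2-SVP lies 3.6 kcal/mol from its barrier at ωB97M-V/def2-TZVP; once the median is added the distance is 2.5 kcal/mol (the sum: 10.3 kcal/mol): within the allowance; that allowance is the span's longer side from the median: a step can lie beyond the end nearer the median and within the allowance.

This step is itself among the 67 steps counted.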